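Question: in the reaction `[H]/[N:9]=[CH:8]/[CH2:1][CH3:3].C[C-:7]=[NH2+:10]>>[H]/[N:10]=[C:7](\C)[CH2:1][CH:8]([NH2:9])[CH3:3]`, is the migrating methyl carbon of the imine's ethyl group most negative at the transition state, of the three places on the path?

Answer: as drawn, an imine with an ethyl group meets a small molecule with a formally negative carbon and a formally positive nitrogen. C1-C7, C8-C3 and N9-H10 form; C1-C3 and N10-H10 break. In the drawing, partner A is `C[C-:7]=[NH2+:10]`, which bears H10, C7 and N10, and partner B is `[H]/[N:9]=[CH:8]/[CH2:1][CH3:3]`, which bears C1, C3, C8 and N9. In the calculation, at the reactant end of the path the two partners lie side by side in one complex.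

Atom by atom, the IAO charge, at B3LYP-D3(BJ)/def2-SVP, in e at the reactant end of the path, then at the transition state, then at the product end: C7 -0.16, 0.05, 0.20; C1 -0.26, -0.19, -0.25; C3 -0.37, -0.55, -0.38; C8 0.09, 0.08, 0.03; N9 -0.42, -0.57, -0.57; H10 0.27, 0.28, 0.24; N10 -0.33, -0.32, -0.45.

C3 is the methyl carbon that leaves the methylene carbon C1 and ends on the imine carbon C8, and of the three places it is at the transition state that C3 is most negative: by 0.18 e against the reactant end of the path, by 0.17 e against the product end. C7 is the formally negative carbon of partner A, with a methyl group on one side and N10 on the other, and on the way to the transition state C7 has become more positive by 0.21 e: the largest such shift among the named atoms. For the molecule that holds C7, partner A as a whole bears a net charge of +0.26 e at the transition state: it has given up that much negative charge to the other partner.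

Once more in the order reactant end of the path, transition state, product end, the bonds that change have these Wiberg orders (IAO basis, at B3LYP-D3(BJ)/def2-SVP): C1-C7 0.02, 0.49, 1.00; C8-C3 0.01, 0.25, 1.01; N9-H10 0.10, 0.17, 0.89; C1-C3 1.01, 0.34, 0.00; N10-H10 0.80, 0.72, 0.03; C8-N9 1.95, 1.63, 1.02.

C1-C3 is the carbon-carbon bond inside the ethyl group, N9-H10 the bond from the imine nitrogen to the hydrogen that N10 bears in the drawing, and at the transition state C1-C3, which breaks, has gone through 67% of its change in bond order, the most among the bonds that form or break, and N9-H10, which forms, through 9%, the least.

Reactant end of the path, transition state, product end: in that order, the sum of the Wiberg orders of the changing bonds that end at one atom: C3 (C8-C3 and C1-C3): 1.02, 0.59, 1.01, the transition state's the lowest of the three.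

Where a labelled atom with two or more changing bonds is more negative at the transition state than at either end of the path, the sum of these bonds' orders is lowest at the transition state, by 0.10 or more against both ends, in 95 of every 100 such atoms in the steps computed for this set as this one was, neither lowest nor highest by that much in 5, and highest in 0; C3 belongs to the 95 with the lowest sum at the transition state.

For the step in which C3 migrates, the calculation finds a 63.5 kcal/mol barrier in electronic energy above the separated molecules at ωB97M-V/def2-TZVP//B3LYP-D3(BJ)/def2-SVP in the gas phase.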